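Let us begin with what the forecaster has in front of it, and what it lacks. It has the drawn reactant `[CH3:9][C:3](=O)O/[CH:7]=[CH:4]\N`, the drawn product `C[C@H](N)[C@@H]1OC1=O`, and the list of bonds that change. It has no geometry, no energy and no bond order from any calculation.

We can read the same drawings ourselves. The methyl carbon C9 sits on the carbonyl carbon C3 of the acetate. C3 is tied through the ester oxygen to the olefinic carbon C7, and C7 is doubly bonded to C4, which carries the amino group. In the product C3-C7 is a new bond, so C3, C7 and the ester oxygen make a three-membered ring. C9-C3 breaks, and C9-C4 forms, so the methyl group ends up on the carbon that bears the nitrogen. C7-C4 drops to a single bond. The reacting atoms C9, C3, C7 and C4 form a ring of four atoms at the transition state.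

Now the forecast. The forecaster reasoned that a migrating methyl group has no lone pair and no pi system to support it while it hangs between two carbons. It expected such a shift to carry a very high intrinsic cost. The forecaster thought that the amino group and the ester oxygen would help somewhat, but that this help could not pay for breaking a strong carbon-carbon bond and closing a small ring with a carbonyl in it. The forecaster judged the product to be strongly uphill, so it expected a late transition state. The ring-closing bond should then already be fairly short there, and the bond to the departing methyl should be clearly stretched.

We turn to the optimised saddle point, and we take the ring closure as our opening question. The geometry has C3-C7 measuring 1.46 Å at the transition state, to be set beside C3-C7 measuring 1.45 Å at the product end of the path. On this contact, the blind forecast of 1.95 Å for C3-C7 at the transition state is 0.49 Å longer than the calculated value. Next we ask about the methyl group and the carbon it leaves. We start from C9-C3 measuring 1.51 Å at the reactant end of the path, and at the saddle point we find C9-C3 measuring 1.94 Å at the transition state. The forecast of 2.10 Å for C9-C3 is 0.16 Å longer than the calculated value. The landing site completes the ring of reacting atoms, with C9-C4 measuring 2.32 Å.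

How far has each bond come? A word on conventions: the charges are IAO charges and the bond orders are of Wiberg's kind, in the IAO basis, at B3LYP-D3(BJ)/def2-SVP. For the ring closure, C3-C7 stands at 94% of its change in bond order at the transition state. For the two bonds of the methyl group, C9-C3 stands at 50% of its change in bond order, and C9-C4 stands at 29% of its change in bond order. Over the whole set, on average the three forming and breaking bonds stand at 58% of their change in bond order. Regarding where the saddle point lies on the path, the blind forecast that the transition state would be late does not hold: the transition state is central. The motion across the top comes with a single imaginary frequency of 673i cm-1, and within that mode C9-C3 makes up 73% of the stretching of the three forming and breaking bonds in the imaginary mode.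

That leaves the energies, and here we fix our terms: the level is M06-2X/def2-TZVP//B3LYP-D3(BJ)/def2-SVP in the gas phase and the energies are given in electronic energy, unless something else is named; a barrier is counted from the minimum at the reactant end of the path. The product side comes out with a reaction energy of 16.7 kcal/mol in electronic energy between the minima at the two ends of the path at M06-2X/def2-TZVP//B3LYP-D3(BJ)/def2-SVP in the gas phase. For the height of the climb, the barrier in electronic energy above the minimum at the reactant end of the path in the gas phase, always with the saddle point and the minima on both sides as optimised at B3LYP-D3(BJ)/def2-SVP, comes to 95.4 kcal/mol at B3LYP-D3(BJ)/def2-SVP, 95.7 kcal/mol at ωB97M-V/def2-TZVP and 97.0 kcal/mol at M06-2X/def2-TZVP. As to that height, the blind forecast of 68.0 kcal/mol for the barrier in electronic energy above the minimum at the reactant end of the path at M06-2X/def2-TZVP//B3LYP-D3(BJ)/def2-SVP in the gas phase lies 29.0 kcal/mol under the calculated value.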